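Read from the drawing, `C1COC(C2(C3OCCO3)C[C:2](=[O+:3][O-:7])C2)O1>>C1COC(C2(C3OCCO3)C[C:2]3(C2)[O:7][O:3]3)O1` has its reacting atoms gathered in one group: C2 is a ring carbon, and O3 and O7 form a chain of two oxygens attached to it. As drawn, from left to right, this step is a closure of a carbonyl oxide to a dioxirane.

One molecule stands on each side of the arrow, and the two are isomers. The left-hand molecule is a cyclobutane. A methylene group stands next to C2 on either side within that ring, and the ring carbon across from C2 bears two dioxolane rings, each joined through the carbon between its two oxygens. O3 is joined to C2 by a double bond and carries a formal positive charge. O7, the terminal oxygen, carries a formal negative charge. No hydrogen sits on C2, O3 or O7.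

The right-hand molecule carries no formal charges. Its new bond is C2-O7, and C2-O3 drops to a single bond. The drawing shows one bond formed and none broken. C2 has three bonded neighbours on the left of the arrow and four on the right. The new ring has three members, one carbon and two oxygens. It shares that carbon with the cyclobutane, which makes the product a spiro compound.

Each reaction energy is the difference between the reactant and the product, each at its lowest located minimum: what the product side has, less what the reactant side has; energies, geometries and harmonic frequencies alike come from B3LYP-D3(BJ)/def2-SVP, gas phase; the class is one in which one molecule becomes another; each species counts as an ideal gas at 1 atm, 298.15 K; what is called the entropy term is minus the temperature times the change of entropy: plus where entropy is lost, minus where it is gained. This step's reaction energy: -21.5 kcal/mol in electronic energy, -21.3 kcal/mol in free energy; the correction is +0.2 kcal/mol. Over all 17,607 computed steps in which one molecule becomes another, whatever their class, none larger than 26 non-hydrogen atoms, the median of the corrections is +0.1 kcal/mol and four in five fall between -1.6 kcal/mol and +3.1 kcal/mol; a step of an unknown class can go by the rule by the count of molecules: its electronic reaction energy alone, with a margin of 3.0 kcal/mol. Within the class, over 32 counted steps, the correction has its median at +1.1 kcal/mol; +0.3 kcal/mol to +1.6 kcal/mol holds four of five; this step lies under that range. With the class known, add 1.1 kcal/mol to a further step's electronic reaction energy to get the one in free energy, with a margin of 0.8 kcal/mol (how far that range reaches from its median: at least four in five of the counted steps stay within that margin); it is the correction's spread that the margin measures: how accurate the reaction energy is at this level is another matter; this class's margin exceeds half of its median correction (0.8 kcal/mol against 1.1 kcal/mol): four in five counted steps are corrected the same way, by anything from +0.3 kcal/mol to +1.6 kcal/mol, so the class's rule gives the sign rather than the amount. This step by the count of molecules: -21.5 kcal/mol unchanged, against -21.3 kcal/mol from the calculation, a gap of 0.2 kcal/mol, inside the count's margin of 3.0 kcal/mol. By the class's rule the estimate is -21.5 kcal/mol plus 1.1 kcal/mol, or -20.4 kcal/mol: a gap of 0.9 kcal/mol to the computed -21.3 kcal/mol, outside that rule's margin of 0.8 kcal/mol; here the rule by the count of molecules comes nearer.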